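Student: how far does the barrier of this fragmentation depend on the level at which it is evaluated?

Start with the bonds, named by their labels. In `C=N[C:7](C)([CH3:4])[CH2:3][CH:9]=[O:6]` the carbon C7 carries a methyl group whose carbon is C4, and one hydrogen of that methyl group is H4. C7 also carries the methylene carbon C3, which leads on to the aldehyde carbon C9 and its oxygen O6. To reach the products, O6-H4 forms, C4-H4 breaks and C7-C3 breaks. In the same step C7-C4 rises to a double bond, C9-C3 rises to a double bond, and C9-O6 drops to a single bond. What leaves is `[CH2:3]=[CH:9][OH:6]`, and what remains is `C=N[C:7](=[CH2:4])C`. At the saddle point the reacting atoms O6, H4, C4, C7, C3 and C9 form a ring of six atoms.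

The saddle point and the minima on both sides of it were optimised at B3LYP-D3(BJ)/def2-SVP in the gas phase. Each of the other levels is a single point on those structures. Two things are open. What happens to the barrier when the dispersion term is left away and all else is kept? What happens when both the functional and the basis set are exchanged?

Before any energy, the convention: unless something else is named, an energy here is an electronic energy at B3LYP-D3(BJ)/def2-SVP in the gas phase, and a barrier is counted from the minimum at the reactant end of the path.

Take the shifts one after another, beginning with the level whose name stands closest to that of the geometry's own. For this saddle point, set against B3LYP-D3(BJ)/def2-SVP, B3LYP/def2-SVP//B3LYP-D3(BJ)/def2-SVP moves the barrier, counted from the minimum at the reactant end of the path, by 0.1 kcal/mol, which counts as about the same, both in electronic energy in the gas phase. Then the level that has another functional and another basis set: set against B3LYP-D3(BJ)/def2-SVP, M06-2X/def2-TZVP//B3LYP-D3(BJ)/def2-SVP raises the barrier, counted from the minimum at the reactant end of the path, by 7.3 kcal/mol, both in electronic energy in the gas phase.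

Now the barriers themselves, in the same order of levels. The calculation finds that, keeping the structures of the saddle point and of the minima on both sides as B3LYP-D3(BJ)/def2-SVP gave them, the barrier in electronic energy above the minimum at the reactant end of the path in the gas phase is 49.7 kcal/mol at B3LYP-D3(BJ)/def2-SVP, 49.8 kcal/mol at B3LYP/def2-SVP and 57.0 kcal/mol at M06-2X/def2-TZVP.

The reaction energies come last, again level by level. At the geometry's own level the fragmentation has a 23.4 kcal/mol reaction energy in electronic energy between the minima at the two ends of the path at B3LYP-D3(BJ)/def2-SVP in the gas phase. The single points on the same minima yield a 21.4 kcal/mol reaction energy in electronic energy between the minima at the two ends of the path at B3LYP/def2-SVP//B3LYP-D3(BJ)/def2-SVP in the gas phase. The remaining level comes out with a 22.8 kcal/mol reaction energy in electronic energy between the minima at the two ends of the path at M06-2X/def2-TZVP//B3LYP-D3(BJ)/def2-SVP in the gas phase.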